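Look at the two drawings before anything else. In `C1CC1[N+:6](=[CH2:8])[O-:3]` the nitrogen N6 carries a cyclopropyl ring, a formal positive charge and a negatively charged oxygen O3, and it is doubly bonded to the methylene carbon C8. In `NC(=O)[CH:7]=[CH2:2]` the double bond runs from the methylene end C2 to C7, and C7 bears the primary amide group. What has to happen to reach `NC(=O)[C@H:7]1[O:3][N:6](C2CC2)[CH2:8][CH2:2]1`? C8-C2 forms and O3-C7 forms, while C8-N6 drops to a single bond and C2-C7 drops to a single bond. The reacting atoms make a ring of five atoms at the transition state, which is endo with the amide s-cis.

How high should the climb be? The forecaster reasoned that the amide polarises the alkene only mildly. It thought that a small stabilising contact of the carbonyl with the dipole would roughly cancel against the cost of the cyclopropyl group and of the s-cis arrangement. It therefore expected a barrier typical of such additions to a singly substituted alkene. For the energy released, the forecaster argued that two pi-type bonds would be traded for two sigma bonds. It expected the lost delocalisation of both partners to cost something.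

Now you need a convention: barriers are counted from the separated molecules; unless something else is named they are given in electronic energy, in the gas phase, at ωB97M-V/def2-TZVP//B3LYP-D3(BJ)/def2-SVP. With that fixed, the saddle point has a barrier in electronic energy above the separated molecules at ωB97M-V/def2-TZVP//B3LYP-D3(BJ)/def2-SVP in the gas phase that comes to 10.4 kcal/mol. On the height of the climb, the blind forecast of 13.0 kcal/mol for the barrier in electronic energy above the separated molecules at ωB97M-V/def2-TZVP//B3LYP-D3(BJ)/def2-SVP in the gas phase lies 2.6 kcal/mol over the calculated value. Across the whole step the calculation finds a reaction energy of -38.6 kcal/mol in electronic energy between the separate, relaxed molecules of the two sides at ωB97M-V/def2-TZVP//B3LYP-D3(BJ)/def2-SVP in the gas phase. The blind forecast of -27.0 kcal/mol for the reaction energy in electronic energy between the separate, relaxed molecules of the two sides at ωB97M-V/def2-TZVP//B3LYP-D3(BJ)/def2-SVP in the gas phase lies 11.6 kcal/mol over the calculated value.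

Does one saddle point own one number? Change the level and see: keeping the structures of the saddle point and of the minima on both sides as B3LYP-D3(BJ)/def2-SVP gave them, the barrier in electronic energy above the separated molecules in the gas phase is 4.6 kcal/mol at B3LYP-D3(BJ)/def2-SVP, 4.0 kcal/mol at B3LYP-D3(BJ)/6-31G(d), 6.7 kcal/mol at M06-2X/6-31G(d), 11.3 kcal/mol at ωB97X-D/def2-TZVP and 10.4 kcal/mol at ωB97M-V/def2-TZVP. Take the shifts one at a time: set against B3LYP-D3(BJ)/def2-SVP, B3LYP-D3(BJ)/6-31G(d)//B3LYP-D3(BJ)/def2-SVP moves the barrier, counted from the separated molecules, by 0.6 kcal/mol, which counts as about the same, both in electronic energy in the gas phase. Next, set against B3LYP-D3(BJ)/def2-SVP, M06-2X/6-31G(d)//B3LYP-D3(BJ)/def2-SVP raises the barrier, counted from the separated molecules, by 2.1 kcal/mol, both in electronic energy in the gas phase. And for the third, set against B3LYP-D3(BJ)/def2-SVP, ωB97X-D/def2-TZVP//B3LYP-D3(BJ)/def2-SVP raises the barrier, counted from the separated molecules, by 6.7 kcal/mol, both in electronic energy in the gas phase.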